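Start with what sits on the reacting atoms of the open-chain reactant, `C[C:9](=[CH2:8])[CH-:7][N+:4]#[C:5]c1cccc([N+](=O)[O-])c1`. C5, the carbon at one end of the chain, carries a phenyl ring, and that ring bears a nitro group in the meta position. C5 has no hydrogen. Its neighbour N4 is joined to it by a triple bond and bears a formal positive charge. Next along the chain comes C7, which holds one hydrogen and a formal negative charge. C7 is joined to C9, and C9 carries a methyl group. C8, at the other end of the chain, is a methylene end with two hydrogens, joined to C9 by a double bond. The reacting chain therefore runs C8, C9, C7, N4, C5, with the methyl group on C9 and the aryl group on C5 as its two branches.

The product is `C[C:9]1=[CH:7][N:4]=[C:5](c2cccc([N+](=O)[O-])c2)[CH2:8]1`. It holds a new ring of five atoms, made up of C5, N4, C7, C9 and C8, and N4 and C7 carry no formal charge in it.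

The step drawn here, read from left to right, is a 1,5-electrocyclisation of a C-vinyl nitrile ylide.

One bond forms in this step: C5-C8, which joins the carbon bearing the aryl group to the methylene end. No bond is marked as breaking, and no atom enters or leaves. The remaining drawn changes lie along the chain. C5-N4 goes from a triple bond in the reactant to a double bond in the product. C9-C8 drops to a single bond. C7-C9 rises to a double bond. No hydrogen moves: C8 keeps its two and C7 keeps its one. In the product, C5 still carries the aryl group, and C9, the ring neighbour of C8, still carries the methyl group. The nitro group stays in its place on the phenyl ring, and none of its bonds changes as drawn.

Counted from the minimum at the reactant end of the path, the energies are electronic, at B3LYP-D3(BJ)/def2-SVP in the gas phase; how far a bond has come is measured by the share made of its change in Wiberg bond order from end to end of the path. The barrier comes to 11.0 kcal/mol, the reaction energy to -45.9 kcal/mol. The saddle point has C5-C8 at 2.46 Å (bond order 0.30). There the forming bond has come 24% of its way; in its class, 73 steps computed alike, the median is 25% and eight of ten lie between 24% and 25%: this step lies at the lower edge of that span, within a point of its end. Of these steps the half with a reaction energy of -42.9 kcal/mol or under has its saddle points at a median of 24%, the other half at 25%: within a point of each other: in this class the two halves do not part; this step is of the more downhill half. Three classes, computed alike and ordered by their median reaction energies, each with that median and, behind it, the median of how far the bonds have come at its saddle points: this step's own class, 73 steps: -42.9 kcal/mol, 25%; 181 steps of the kind a Diels-Alder reaction of a 2-pyrone with an alkene: -14.4 kcal/mol, 40%; 237 steps of the kind a loss of carbon dioxide from a 1,3,4-oxathiazol-2-one to a nitrile sulfide: +8.3 kcal/mol, 62%. Eight of ten or more of the steps of this step's class keep within one point of its median; allow for as much on a next step of the class. At the more reliable ωB97M-V/def2-TZVP the median reaction energy for this step's class would be about -51 kcal/mol in place of -42.9 kcal/mol. At ωB97M-V/def2-TZVP the median reaction energy for the Diels-Alder reaction of a 2-pyrone with an alkene would be about -21 kcal/mol in place of -14.4 kcal/mol. At ωB97M-V/def2-TZVP the median reaction energy for the loss of carbon dioxide from a 1,3,4-oxathiazol-2-one to a nitrile sulfide would be about +17 kcal/mol in place of +8.3 kcal/mol.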